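In the nitrone `C1CC1[N+:2](=[CH2:9])[O-:4]`, N2 carries a cyclopropyl group, the formally anionic oxygen O4 and the methylene end C9. In the alkyne `N#Cc1cccc([C:8]#[CH:6])c1`, the triple bond joins the terminal carbon C6 to C8, and C8 bears a benzene ring with a cyano group in the meta position. The whole step is drawn as `C1CC1[N+:2](=[CH2:9])[O-:4].N#Cc1cccc([C:8]#[CH:6])c1>>N#Cc1cccc([C:8]2=[CH:6][O:4][N:2](C3CC3)[CH2:9]2)c1`. The step drawn here, read from left to right, is a 1,3-dipolar cycloaddition of a nitrone to an alkyne. Two bonds form, C9-C8 and O4-C6. The product `N#Cc1cccc([C:8]2=[CH:6][O:4][N:2](C3CC3)[CH2:9]2)c1` holds a five-membered ring. C9-N2 drops to a single bond, and C6-C8 drops from a triple to a double bond.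

The forecaster reasoned that the cyano group would lower the empty orbital of the alkyne and should pull the barrier down. It thought that the aryl group and C9 meeting at C8 would add a penalty to that barrier. The forecaster expected the cyano-bearing aryl group to offset part of that penalty. The forecaster reasoned that trading a carbon-carbon pi bond and the formal double bond of the nitrone for two new sigma bonds would make the reaction energy negative. It also expected the conjugated carbon-carbon double bond of the product to help.

For the numbers that follow, unless the sentence names something else, read every energy as electronic energy at ωB97M-V/def2-TZVP on geometries from B3LYP-D3(BJ)/def2-SVP in the gas phase and every barrier as measured from the separated molecules. The calculation finds a 13.5 kcal/mol barrier above the separated molecules, in electronic energy at ωB97M-V/def2-TZVP//B3LYP-D3(BJ)/def2-SVP in the gas phase. Concerning the barrier, the blind forecast of 17.0 kcal/mol for the barrier in electronic energy above the separated molecules at ωB97M-V/def2-TZVP//B3LYP-D3(BJ)/def2-SVP in the gas phase came out 3.5 kcal/mol too high.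

Zero-point energy is the vibrational energy that a molecule keeps even in its lowest quantum state. With this term in place, the step shows a 14.5 kcal/mol barrier above the separated molecules, in electronic energy with zero-point energy at ωB97M-V/def2-TZVP//B3LYP-D3(BJ)/def2-SVP in the gas phase. Enthalpy comes next, with a 14.2 kcal/mol barrier above the separated molecules, in enthalpy at ωB97M-V/def2-TZVP//B3LYP-D3(BJ)/def2-SVP in the gas phase. Free energy brings a 26.0 kcal/mol barrier above the separated molecules, in free energy (harmonic, 1 atm) at ωB97M-V/def2-TZVP//B3LYP-D3(BJ)/def2-SVP in the gas phase. Going from electronic energy to free energy (harmonic, 1 atm) at B3LYP-D3(BJ)/def2-SVP in the gas phase raises the barrier, counted from the separated molecules, by 12.5 kcal/mol. The treatment of the low modes yields a 27.7 kcal/mol barrier above the separated molecules, in free energy (low modes after Grimme, 1 atm) at ωB97M-V/def2-TZVP//B3LYP-D3(BJ)/def2-SVP in the gas phase. A change of standard state brings a 24.1 kcal/mol barrier above the separated molecules, in free energy (harmonic, 1 M) at ωB97M-V/def2-TZVP//B3LYP-D3(BJ)/def2-SVP in the gas phase. The same change applied to the low-mode treatment brings a 25.8 kcal/mol barrier above the separated molecules, in free energy (low modes after Grimme, 1 M) at ωB97M-V/def2-TZVP//B3LYP-D3(BJ)/def2-SVP in the gas phase.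

The step ends with a -51.5 kcal/mol reaction energy between the separate, relaxed molecules of the two sides, in electronic energy at ωB97M-V/def2-TZVP//B3LYP-D3(BJ)/def2-SVP in the gas phase. The blind forecast of -45.0 kcal/mol for the reaction energy in electronic energy between the separate, relaxed molecules of the two sides at ωB97M-V/def2-TZVP//B3LYP-D3(BJ)/def2-SVP in the gas phase came out 6.5 kcal/mol too high. The path's ends show a -42.6 kcal/mol reaction energy between the minima at the two ends of the path, in electronic energy at ωB97M-V/def2-TZVP//B3LYP-D3(BJ)/def2-SVP in the gas phase. They also show a -41.3 kcal/mol reaction energy between the minima at the two ends of the path, in electronic energy at B3LYP-D3(BJ)/def2-SVP in the gas phase.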